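Look at the two rings as they are drawn before you think of any energy. The amino member starts from `N[c:4]1[n:1][cH:2][nH:6][cH:5]1` and the hydrogen member from `[cH:5]1[cH:4][n:1][cH:2][nH:6]1`. In both, H5 sits on C5, a ring carbon bonded to N6 on one side and to C4 on the other. H5 leaves C5 and ends on C4, so C5-H5 breaks and C4-H5 forms, and the three atoms make up a ring of three at the transition state. The products are `N[C@@H:4]1[C-:5]=[NH+:6][CH:2]=[N:1]1` and `[C-:5]1=[NH+:6][CH:2]=[N:1][CH2:4]1`: C4 now carries four single bonds, C5 bears a formal negative charge and N6 a formal positive one.

Where does the one change sit? On C4 itself, the atom that receives H5.

What would you expect from that? The forecaster reasoned that the amino group is conjugated with the ring of the reactant and should make that starting point harder to leave. It reasoned that this conjugation would be given up once C4 turns tetrahedral. The forecaster argued that the density pushed by the amino group would collect on C5, so that delivery of H5 onto C4 should be the unfavourable direction. The plain ring was expected to pay no such extra price.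

Now you need energies, and a convention for them: barriers are counted from the minimum at the reactant end of the path; unless something else is named they are given in electronic energy, in the gas phase, at ωB97M-V/def2-TZVP//B3LYP-D3(BJ)/def2-SVP. At this level, the barrier of the amino member and that of the hydrogen member lie 0.4 kcal/mol apart, which counts as about the same. On the ranking, the forecast that the hydrogen member would have the lower barrier does not hold: the barrier for the hydrogen member, 61.7 kcal/mol, and that for the amino member, 62.1 kcal/mol, are about the same. On the size of the difference, the forecast of 3.0 kcal/mol for the gap by which the hydrogen member would lie below the other came out 2.6 kcal/mol too large.

How far have the bonds come at each transition state? One word on the measure: bond orders are Wiberg bond orders in the IAO basis, at B3LYP-D3(BJ)/def2-SVP. The amino group stands on C4. Ask about C4-H5 to begin with: the calculation gives that the share of its change in bond order that C4-H5 has made at the transition state of the amino member, 65%, is larger than that at the transition state of the hydrogen member, 56%. Then the bond that H5 gives up: the share of its change in bond order that C5-H5 has made at the transition state of the amino member, 71%, is larger than that at the transition state of the hydrogen member, 60%. Averaged over the two bonds, the mean share of their change in bond order that the two forming and breaking bonds have made at the transition state of the hydrogen member, 58%, is smaller than that at the transition state of the amino member, 68%. For the position along the path this level finds that the transition state of the amino member is late, while the transition state of the hydrogen member is central. Within the hydrogen member, at the transition state of the hydrogen member, C5-H5 and C4-H5 are about equally far along. How evenly do the two bonds change? According to the calculation, the synchronicity at the transition state of the hydrogen member, 0.96, and that at the transition state of the amino member, 0.96, are about the same.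

And where does the step end? At this level of theory, the reaction energy in electronic energy between the minima at the two ends of the path at ωB97M-V/def2-TZVP//B3LYP-D3(BJ)/def2-SVP in the gas phase for the hydrogen member, 48.0 kcal/mol, is lower than that for the amino member, 54.2 kcal/mol.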